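In `CC(C)/[CH:6]=[CH:9]/[CH2:5][B:8](C)C>>CC(C)[C@H:6]([B:8](C)C)[CH:9]=[CH2:5]`, the bond to be made is B8-C6 and the bond to be broken is B8-C5. The step drawn here, read from left to right, is a 1,3-borotropic shift of an allylboron compound. A single molecule reacts, with no partner, and the reactant is a neutral organoborane. Its boron atom, B8, bears three carbon substituents: two methyl groups and the methylene carbon C5. C5 carries two hydrogens and is bonded on its other side to C9. C9 bears one hydrogen and is joined by a double bond to C6, which bears one hydrogen and an isopropyl group. That double bond is drawn trans, with C5 and the isopropyl group on opposite sides of it. The three carbons C5, C9 and C6 make up the allyl chain, with boron at the C5 end and the isopropyl group at the C6 end. C6 lies two bonds along this chain from C5. Two further bonds change in order: C5-C9 rises to a double bond and C9-C6 drops to a single bond. The two methyl groups remain on B8, the isopropyl group remains on C6, and each hydrogen remains on its carbon. The product is an isomer of the reactant, with the new B8-C6 bond and a new double bond between C9 and C5. C6 now bears hydrogen, the isopropyl group, the dimethylboryl group and the vinyl group made up of C9 and C5, and it is a stereocentre, drawn with one defined configuration. C5 is now a terminal methylene end. Boron is three-coordinate in both structures, and neither structure carries a formal charge. Electronic energies in the gas phase, barriers from the reactant at its lowest located minimum; both levels on geometries from B3LYP-D3(BJ)/def2-SVP. The barrier of this step: 16.8 kcal/mol at B3LYP/def2-SVP; 14.5 kcal/mol at B3LYP-D3(BJ)/def2-SVP; the move, -2.3 kcal/mol. Its class, 87 steps computed alike, has a median of -2.5 kcal/mol for that change, with eight of ten from -3.1 kcal/mol to -1.6 kcal/mol: this step lies inside that span. For a next step of this class computed alike: add the class's median to the barrier at B3LYP/def2-SVP and allow for 0.9 kcal/mol: in eight of ten or more of these steps the sum lay that near the barrier at B3LYP-D3(BJ)/def2-SVP. This step's own sum, 14.3 kcal/mol, misses its barrier at B3LYP-D3(BJ)/def2-SVP by 0.2 kcal/mol: within the allowance; taken as it is, the barrier at B3LYP/def2-SVP misses that at B3LYP-D3(BJ)/def2-SVP by 2.3 kcal/mol; this step is itself among the 87 steps counted.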